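Here is our molecule on the board: `[CH2:5]1[CH2:7][N:3]([CH2:4][CH2:1][CH:9]1[O:8]C(NC)=O)[c:6]1nnc(c[cH:2]1)-c1cc(c(Cl)cc1)Cl`. We begin at the dichlorophenyl ring and walk inward. A single bond takes us into the diazine ring, and along that ring we pass C2 and arrive at C6, which carries N3. N3 belongs to the saturated ring and is bonded to C4 and C7. From there C4 leads to C1 and C7 leads to C5, and both branches meet at C9. C9 carries O8, and beyond O8 the carbamate ends in a methyl group on its nitrogen. The loop C1-C4-N3-C7-C5-C9 is the part that moves. What happens here is a piperidine ring passing out of its chair. The chair is the one in which O8 on C9 is axial. The origin of both energies and geometries is OrbMol v2, which is a neural network potential.

The forecaster began from cyclohexane, with its sizeable climb to a half-chair-like crest and its twist-boat well above the chair, and adjusted from there. N3 was judged nearly flat, as it gave its lone pair into the electron-poor diazine ring, which meant the ring had already paid part of the torsional cost and the torsions around N3 were softer than carbon-carbon ones. The shorter carbon-nitrogen bonds seemed likely to help trim the barrier too, although the aryl group had to stay roughly coplanar with the nitrogen plane as the ring twisted. The hydrogen on C2 and the ring hydrogens on C4 and C7 were taken as a mild clash that hardly changed along the path. Since the start was the axial form, O8 was thought to suffer diaxial repulsion with the axial hydrogens on C4 and C7, and moving O8 to an isoclinal position in the twisted form seemed to relieve it, trimming both the barrier and the end energy. The carbamate tail was treated as remote, its hydrogen-bearing nitrogen too far away to reach across the ring, and the dichlorophenyl ring as playing no part. The forecast was therefore a barrier a little under that of cyclohexane and a twist-boat somewhat above the start.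

Now we open the calculation and follow the path from end to end. A chair stands at the start and a boat-like form at the end. Counting starts at the starting minimum, with gas-phase electronic energy. Between the minima the path crosses a saddle point 5.3 kcal/mol above the start. The barrier is that of a single initial conformer. For the barrier the guess came to 9.0 kcal/mol, 3.7 kcal/mol too high. From the far side we read off a barrier of 2.3 kcal/mol for the way back. The end lies 3.0 kcal/mol above the start. The forecast of 4.2 kcal/mol for end minus start came out 1.2 kcal/mol too high. We turn to the atom joining the saturated ring to the diazine ring and track it through the path. The sum of the three bond angles at N3 is about 350° in the chair, 360° at the top of the barrier and about 360° in the boat-like form. The tilt about N3-C6, counted from flat, is about 0° at the top of the barrier. The potential stands in for ωB97M-V/def2-TZVPD. Whether this chair is the lower of the two was not computed. The step ends before the other chair, which was left out.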